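`CC(=O)N(C)[C:6](/[CH:1]=[N:5]/C)=[N+:2]=[N-:4]`

Which bonds have to be made and broken between N5, N4, C1 and C6? Read them off the reaction as drawn: `CC(=O)N(C)[C:6](/[CH:1]=[N:5]/C)=[N+:2]=[N-:4]>>CC(=O)N(C)[c:6]1[cH:1][n:5](C)[n:4][n:2]1`. As drawn, from left to right, this step is a ring closure of an alpha-diazoimine to a 1,2,3-triazole. What sits at the reacting atoms? C6 is the diazo carbon, and its diazo group ends in N4, with a formal plus charge on N2 and a formal minus charge on N4. C6 also bears an amide nitrogen, which carries a methyl group and an acetyl group. Next to C6 stands C1, with one hydrogen and a double bond to the imine nitrogen N5, and N5 bears a methyl group. What has to be made? One bond: N5-N4 forms, joining the imine nitrogen to the end of the diazo group. What has to be broken? No bond breaks outright as drawn: N5-C1 and C6-N2 each drop to a single bond, and C1-C6 rises to a double bond. And the product? A five-membered ring closes through C6, C1, N5, N4 and N2, and the formal charges are gone. N5 now bears N4 as well as C1 and its methyl group, while N4 and N2 carry no substituent. Gas phase, electronic energies, barriers from the reactant at its lowest located minimum; the geometries come from B3LYP-D3(BJ)/def2-SVP. This step's barrier reads 6.7 kcal/mol at B3LYP/def2-SVP and 7.0 kcal/mol at B3LYP-D3(BJ)/def2-SVP, a move by +0.3 kcal/mol. In its class 92 steps are computed alike, median move -0.7 kcal/mol; the middle eight tenths reach from -1.1 kcal/mol to 0.0 kcal/mol: this step lies over the upper end of that span. On a next step computed alike the B3LYP/def2-SVP barrier and the class's median together estimate the barrier that B3LYP-D3(BJ)/def2-SVP would give, allowance 0.7 kcal/mol: eight of ten or more of the counted steps lay inside. With no median added, this step's two barriers, 6.7 kcal/mol and 7.0 kcal/mol, are 0.3 kcal/mol apart; adding the median gives 6.0 kcal/mol and leaves 1.0 kcal/mol: outside the allowance; here the barrier at B3LYP/def2-SVP taken as it is lies nearer than the sum. The 92 steps counted include this step.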